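Bonds to make, bonds to break: read them off `C/[CH:2]=[CH:7]\[CH2:3][SiH3:5]>>C[C@@H:2]([CH:7]=[CH2:3])[SiH3:5]`, and you find Si5-C2 as the new bond and Si5-C3 as the one that is lost. What stands on the left? A chain of four carbons: a methyl group on C2, the double bond between C2 and C7, then the methylene carbon C3, which carries the silyl group with its silicon Si5. The double bond is drawn cis, with the methyl group and C3 on the same side. And on the right? Si5 is now attached to C2, so C2 carries the methyl group, one hydrogen, Si5 and C7. Those are four different groups, so C2 is a stereocentre in the product, drawn with one definite configuration, while the reactant has no stereocentre at all. What becomes of the double bond? C3-C7 rises to a double bond and C7-C2 drops to a single bond, which leaves a vinyl group ending in the methylene carbon C3. Look at C7 for a moment: it stays bonded to C2 and to C3 on both sides of the arrow, and only the orders of those two bonds change. What about silicon? Si5 keeps its three hydrogens, and it has exactly one bond to carbon on each side of the arrow; the carbon at the other end is C3 on the left and C2 on the right. So the silyl group travels from one end of the three-carbon stretch C3, C7, C2 to the other end. Does anything enter or leave? No: the two structures are isomers, neither bears a formal charge, and the methyl group stays on C2 throughout. How high is the saddle point that links these two structures?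

No structure was relaxed in a solvent: each number there rests on single points at the gas-phase geometries and is set against the gas phase; energies are electronic, at B3LYP-D3(BJ)/def2-SVP, the barrier counted from the minimum at the reactant end of the path; 0.5 kcal/mol or less counts as about the same. The calculation finds a barrier of 51.8 kcal/mol in the gas phase for this step. In acetonitrile the conductor-like model lowers the barrier by 0.5 kcal/mol and SMD lowers it by 0.3 kcal/mol: both count as about the same as in the gas phase. In toluene the conductor-like model lowers the barrier by 0.3 kcal/mol and SMD raises it by 0.1 kcal/mol: both count as about the same as in the gas phase. Between the two solvents in the conductor-like model the barrier differs by 0.2 kcal/mol, which counts as about the same. Charges are IAO charges. The labelled atoms are Si5, C2, C7 and C3 as drawn: Si5-C2 forms, Si5-C3 breaks, C3-C7 rises to a double bond and C7-C2 drops to a single bond. At the transition state the labelled atoms bear 0.20 e more charge, signs aside, than at the reactant end of the path. Take 100 steps computed alike whose labelled atoms bear over 0.10 e more charge, signs aside, at the transition state: acetonitrile in the conductor-like model lowers the barrier in 62 of them, leaves it about the same in 21 and raises it in 17; this step is among the 21 with about the same barrier; in SMD acetonitrile leaves this step's barrier about the same.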